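Question: for the step `C=C[C:6]#[N+:8][O-:4].COC(=O)[C:2]1=[CH:7]C(=O)C=CC1=O>>C=C[C:6]1=[N:8][O:4][C@@H:7]2C(=O)C=CC(=O)[C@:2]12C(=O)OC`, which bonds change, and how high is its barrier?

Answer: two bonds have to be made, C6-C2 and O4-C7, and no bond has to be broken outright. C6-N8, drawn as a triple bond in the nitrile oxide, drops to a double bond. C2-C7, a ring double bond of the quinone, drops to a single bond.

The nitrile oxide is a short chain: a vinyl group stands on C6, C6 is joined to N8, and N8 is joined to O4. N8 bears the formal positive charge and O4 the formal negative one. The two ends available for new bonds are C6 and O4. The quinone is a six-membered ring with two carbonyl groups and two carbon-carbon double bonds. One of these is C2-C7; the other carries no label and stands unchanged in the product. C2 bears the ester group, C7 bears a hydrogen, and each of the two is bonded to a ring carbonyl carbon.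

Each end of the nitrile oxide meets one of these two carbons: C6 bonds to the ester-bearing C2, and O4 bonds to the hydrogen-bearing C7. In the transition state a carbonyl group conjugated with the reacting double bond C2-C7 is s-cis to that bond, and the reacting atoms form a ring of five atoms.

The product as drawn holds a new five-membered ring of C6, N8, O4, C7 and C2, fused to the six-membered ring through C2-C7. C6 keeps the vinyl group and has a double bond to N8. C2 now bears four carbons: C6, C7, the ester carbon and a ring carbonyl carbon. C7 bears O4, C2, a ring carbonyl carbon and its hydrogen. Both are stereocentres as drawn, and the ester group and both ring carbonyl groups come through intact.

Each number in a solvent rests on single points at the gas-phase geometries, in electronic energy at B3LYP-D3(BJ)/def2-SVP, and is set against the gas phase; the barrier is counted from the complex of the two partners; up to 0.5 kcal/mol counts as about the same. The calculation gives this addition a barrier of 14.0 kcal/mol in the gas phase. The conductor-like model leaves the barrier unchanged to the tenth of a kcal/mol in acetonitrile and leaves it unchanged to the tenth of a kcal/mol in toluene: both count as about the same as in the gas phase. SMD raises the barrier by 0.4 kcal/mol in acetonitrile and raises it by 0.7 kcal/mol in toluene: the first counts as about the same as in the gas phase. For toluene SMD leaves the barrier 0.7 kcal/mol above the conductor-like model's, the larger of the two gaps between the models. By charge is meant the IAO charge. The labelled atoms are, as drawn, C6, N8 and O4 of the nitrile oxide and C2 and C7 of the quinone ring, where C6-C2 and O4-C7 form, C6-N8 drops to a double bond and C2-C7 drops to a single bond. The labelled atoms bear about as much charge, whatever its sign, at the transition state as at the reactant end of the path. Of every 100 steps computed alike whose labelled atoms bear about as much charge, signs aside, at the transition state, acetonitrile in the conductor-like model lowers the barrier in 55, leaves it about the same in 33 and raises it in 12: this step is one of the 33 with about the same barrier; in SMD acetonitrile leaves this step's barrier about the same.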